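I start with the drawing: `c1ccc([C:9]#[N+:4][S-:8])cc1.C[C:7](CC#N)=[CH2:2]>>C[C@:7]1(CC#N)[C:9](c2ccccc2)=[N:4][S:8][CH2:2]1`. On the left, C9 carries the phenyl ring and is joined to N4, and N4 is joined to S8. N4 bears the positive charge and S8 the negative one. In the alkene, C7 carries a methyl group and a cyanomethyl group, and C2 is the methylene end. On the right, C9 is bonded to C7 and S8 is bonded to C2. So two bonds form, C9-C7 and S8-C2. C7-C2 drops to a single bond. C9-N4 is drawn triple on the left and double on the right. I count the new ring: C7, C9, N4, S8, C2. Five atoms.

As drawn, from left to right, this step is a 1,3-dipolar cycloaddition of a nitrile sulfide to an alkene.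

Two things are open. How high is the barrier of this step? How far does that number differ from level to level? I fix my ground now. The saddle point and the minima on both sides were optimised at B3LYP-D3(BJ)/def2-SVP. Every other level is a single point on those geometries. Unless something else is named, barriers are counted from the separated molecules and given in electronic energy, in the gas phase, at B3LYP-D3(BJ)/def2-SVP. I begin with the geometry's own level, where the calculation gives a barrier of 7.2 kcal/mol in electronic energy above the separated molecules at B3LYP-D3(BJ)/def2-SVP in the gas phase. What lies between the two ends of the step? I note a reaction energy of -39.8 kcal/mol in electronic energy between the separate, relaxed molecules of the two sides at B3LYP-D3(BJ)/def2-SVP in the gas phase.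

Now one basis set after another. What does the first single point say? It has a barrier of 7.1 kcal/mol in electronic energy above the separated molecules at B3LYP-D3(BJ)/6-31G(d)//B3LYP-D3(BJ)/def2-SVP in the gas phase. From B3LYP-D3(BJ)/def2-SVP to B3LYP-D3(BJ)/6-31G(d)//B3LYP-D3(BJ)/def2-SVP the barrier, counted from the separated molecules, moves by 0.1 kcal/mol: the two values count as about the same; both barriers are in electronic energy in the gas phase. For the two ends of the step, I write down a reaction energy of -40.9 kcal/mol in electronic energy between the separate, relaxed molecules of the two sides at B3LYP-D3(BJ)/6-31G(d)//B3LYP-D3(BJ)/def2-SVP in the gas phase.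

I take the next basis set. The saddle point now stands at a barrier of 10.2 kcal/mol in electronic energy above the separated molecules at B3LYP-D3(BJ)/def2-TZVP//B3LYP-D3(BJ)/def2-SVP in the gas phase. From B3LYP-D3(BJ)/def2-SVP to B3LYP-D3(BJ)/def2-TZVP//B3LYP-D3(BJ)/def2-SVP the barrier, counted from the separated molecules, rises by 3.0 kcal/mol; both barriers are in electronic energy in the gas phase. The ends of the step come out with a reaction energy of -36.3 kcal/mol in electronic energy between the separate, relaxed molecules of the two sides at B3LYP-D3(BJ)/def2-TZVP//B3LYP-D3(BJ)/def2-SVP in the gas phase.

Now one functional after another. What comes with the next name on my list? On those geometries I get a barrier of 6.4 kcal/mol in electronic energy above the separated molecules at PBE0-D3(BJ)/def2-SVP//B3LYP-D3(BJ)/def2-SVP in the gas phase. From B3LYP-D3(BJ)/def2-SVP to PBE0-D3(BJ)/def2-SVP//B3LYP-D3(BJ)/def2-SVP the barrier, counted from the separated molecules, moves by 0.8 kcal/mol: the two values count as about the same; both barriers are in electronic energy in the gas phase. I set down its figure for the two ends as well: a reaction energy of -48.8 kcal/mol in electronic energy between the separate, relaxed molecules of the two sides at PBE0-D3(BJ)/def2-SVP//B3LYP-D3(BJ)/def2-SVP in the gas phase.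

One level remains. What does it give for the saddle point? I read a barrier of 13.6 kcal/mol in electronic energy above the separated molecules at M06-2X/def2-TZVP//B3LYP-D3(BJ)/def2-SVP in the gas phase. From B3LYP-D3(BJ)/def2-SVP to M06-2X/def2-TZVP//B3LYP-D3(BJ)/def2-SVP the barrier, counted from the separated molecules, rises by 6.4 kcal/mol; both barriers are in electronic energy in the gas phase. The last figure for the two ends of the step is a reaction energy of -41.6 kcal/mol in electronic energy between the separate, relaxed molecules of the two sides at M06-2X/def2-TZVP//B3LYP-D3(BJ)/def2-SVP in the gas phase.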